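Which bonds have to be made and broken in `C[C:9](=[O:7])[O:5][CH2:3][CH2:1]c1ncco1>>C[C:9]([OH:7])=[O:5].c1coc([CH:1]=[CH2:3])n1`? The step drawn here, read from left to right, is an ester pyrolysis (syn elimination of an acid from a carboxylic or carbonic ester).

One bond forms and two break: H1-O7 forms, H1-C1 breaks and C3-O5 breaks. Three further bonds stay in place and change their order.

What are the molecules at the two ends? The reactant `CC(=O)OCCc1ncco1` is one molecule, an acetate ester whose alcohol part is a two-carbon chain ending in an oxazole ring. The products are two molecules: acetic acid, `CC(=O)O`, and the alkene `C=Cc1ncco1`, an oxazole with a vinyl group on its ring.

What does each reacting atom carry? C3 is a methylene carbon, joined to the ester oxygen O5 and to C1; it carries two hydrogens and no further group. C1 is the second methylene carbon. It holds H1 and one further hydrogen, and it is bonded directly to the oxazole ring, at the ring carbon that stands between the ring nitrogen and the ring oxygen. C9 is the carbonyl carbon of the ester group. It bears a methyl group, O7 as its doubly bonded oxygen and O5 as its singly bonded oxygen.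

Where does H1 go? It leaves C1 and ends on O7, the carbonyl oxygen of the ester group. In the reactant, O7 and C1 are four bonds apart. In acetic acid, O7 is the hydroxyl oxygen and bears the former H1.

What becomes of the bonds that stay? C1-C3 rises to a double bond, and C1 and C3 are the two carbons of the vinyl group in the alkene. O5-C9 rises to a double bond and C9-O7 drops to a single bond. O5, the link between the acetyl part and the chain in the ester, is the carbonyl oxygen of acetic acid. The methyl group on C9 and the oxazole ring on C1 come through as drawn.

How are the reacting atoms linked at the saddle point? They form a ring of six atoms: H1, C1, C3, O5, C9 and O7. All six bond changes belong to the same step.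

How far a bond has come means the share that it has made of its change in Wiberg bond order between the path's two ends; energies are electronic, at B3LYP-D3(BJ)/def2-SVP, in the gas phase, counted from the minimum at the reactant end of the path. 42.8 kcal/mol is the barrier, +11.0 kcal/mol the reaction energy. At the saddle point H1-O7 measures 1.17 Å (bond order 0.49), H1-C1 measures 1.47 Å (bond order 0.34) and C3-O5 measures 1.78 Å (bond order 0.53).

The 208 steps of its class, computed alike, have a median of 53% for how far the three forming and breaking bonds have come at the saddle point, and eight of ten lie between 50% and 55%; here it is 55% on the mean: this step lies at the upper edge of that span, within a point of its end. These steps split at their median reaction energy, +8.8 kcal/mol: the less uphill half has its saddle points at a median of 52%, the other half at 53%: within a point of each other: in this class the two halves do not part; this step is of the more uphill half. Three classes, computed alike and ordered by their median reaction energies, each with that median and, behind it, the median of how far the bonds have come at its saddle points: a 1,5-electrocyclisation of an N-vinyl nitrile imine, 104 steps: -39.9 kcal/mol, 26%; a 1,3-dipolar cycloaddition of a nitrone to an alkene, 399 steps: -20.2 kcal/mol, 39%; this step's class, 208 steps: +8.8 kcal/mol, 53%. Eight of ten or more of the steps of this step's class keep within 3 points of its median; allow for as much on a next step of the class. At the more reliable ωB97M-V/def2-TZVP the median reaction energy for the 1,5-electrocyclisation of an N-vinyl nitrile imine would be about -51 kcal/mol in place of -39.9 kcal/mol.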